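The forecaster could see the structures, the bonds that change, the level and the medium, and it could see no number of the calculation. The reaction as drawn is `n1(c2c(c(n[c:4]([Cl:7])n2)[C@@H]2CCCO2)nc1)Cc1ccccc1.c1c[c:3](ccc1F)[O-:5]>>[Cl-:7].c1cc(cc[c:3]1[O:5][c:4]1nc2n(cnc2c(n1)[C@H]1OCCC1)Cc1ccccc1)F`. The drawing shows an attack by an anion at a halogen-bearing aromatic carbon. In the drawing, C4 is the ring carbon that bears the chlorine, with a ring nitrogen on either side of it. C4-O5 forms and Cl7-C4 breaks, and the chlorine leaves as chloride.

How high should the barrier be? The forecaster reasoned that the two ring nitrogens next to C4 could take up the incoming negative charge. The forecaster judged the phenoxide a fairly weak, delocalized nucleophile. The forecaster thought that the imidazole ring would lessen the electrophilicity of C4 somewhat. It reasoned that the strong binding of the two partners in the gas phase would be partly given up. The phenoxide was expected to suffer no deactivation in the gas phase. It thought that little further entropy would be lost once the partners were bound. The forecaster weighed these points and guessed one value for the barrier.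

What should the two changing bonds look like at the saddle point? The forecaster reasoned that a good leaving group and a weak nucleophile would allow only a shallow tetrahedral adduct or none. It expected one transition state with bond making and bond breaking coupled. The forecaster thought that the stabilized phenoxide would have to come close before the ring accepted charge. It expected chloride to depart mostly after the ring had been engaged. The forecaster guessed one length for each of the two bonds.

What does the calculation say on the energy? The neural network potential OrbMol v2 gave both geometries and energies. Values are gas-phase free energy (298 K, 1 atm, low modes after Grimme), measured from the two partners' complex. The step as a whole comes with a -22.8 kcal/mol reaction energy between the path's two minima, the products staying together as one complex. The climb to the saddle point is a barrier that comes to 16.5 kcal/mol. The blind forecast of 18.0 kcal/mol for the barrier turned out 1.5 kcal/mol too high. Only one starting conformer and arrangement of the partners was followed.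

How far have the bonds changed at the saddle point? GFN2-xTB provided the Wiberg bond orders and the charges. The optimised structure shows a bond order of 0.52 for C4-O5 in the transition state, a bond order of 0.88 for Cl7-C4 and a bond order of 1.20 for C3-O5. Between the two partners, the substrate has taken up electron density at the saddle point, and the 4-fluorophenoxide has given up electron density at the saddle point.

What remains is the two lengths. On the oxygen side, the forming bond shows C4-O5 of length 1.36 Å at the path's end and a C4-O5 distance of 1.76 Å at the saddle. The guess of 1.83 Å for C4-O5 proved 0.07 Å too long.

Then the chlorine side, where the breaking bond shows a Cl7-C4 length of 1.75 Å at the start of the path and a Cl7-C4 distance of 1.80 Å in the transition state. The forecast of 2.12 Å for Cl7-C4 was 0.32 Å too long. The potential was trained to match ωB97M-V/def2-TZVPD. To match DFT on steps of this kind, the energy of the saddle point was lowered by three tenths of a kcal/mol.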